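`COc1ccc([C:9]2=[C:5](Cl)[C:4](=[O:7])[C:2](=[O:10])[O:6]2)cc1`

On C9 of the ring in `COc1ccc([C:9]2=[C:5](Cl)[C:4](=[O:7])[C:2](=[O:10])[O:6]2)cc1>>COc1ccc([C:9]([C:5](Cl)=[C:4]=[O:7])=[O:6])cc1.[C-:2]#[O+:10]` sits a phenyl ring that carries a methoxy group para to C9; on the neighbouring C5 sits a chlorine.

As drawn, from left to right, this step is a loss of carbon monoxide from a furan-2,3-dione to an alpha-oxoketene.

What does the ring of `COc1ccc([C:9]2=[C:5](Cl)[C:4](=[O:7])[C:2](=[O:10])[O:6]2)cc1` contain? It has five atoms: O6, C2, C4, C5 and C9. C9 and C5 share a double bond, and neither bears a hydrogen. C4 bears O7 as a carbonyl oxygen and C2 bears O10 in the same way. The two carbonyl carbons are joined directly through C2-C4, and O6 links C2 back to C9.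

Which bonds are lost? Two bonds break, both of them in the ring: O6-C2 and C2-C4. These are the two ring bonds at C2, and no new sigma bond forms anywhere. The ring opens, and one molecule gives two.

What becomes of C2? It now bears O10 alone. C2-O10 rises to a triple bond, and the small product is carbon monoxide, `[C-:2]#[O+:10]`, with a formal negative charge on C2 and a formal positive charge on O10.

What is new in the other product, `COc1ccc([C:9](=[O:6])[C:5](Cl)=[C:4]=[O:7])cc1`? O6 is now bonded to C9 alone, and O6-C9 rises to a double bond, which makes C9 a ketone carbon. C5-C9 drops to a single bond. C4-C5 rises to a double bond, and C4, still doubly bonded to O7, is the ketene carbon. The chlorine remains on C5 and the methoxyphenyl group remains on C9, and the open chain joins a ketone to a ketene through C5.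

Counted from the reactant at its lowest located minimum; in this class one molecule passes through the saddle point; all at B3LYP-D3(BJ)/def2-SVP, geometries and harmonic frequencies too, as an ideal gas at 298.15 K and 1 atm.

From electronic to Gibbs free energy a barrier adds three changes: zero-point energy, thermal enthalpy, and entropy times minus the temperature.

A correction of -4.3 kcal/mol leads from 36.6 kcal/mol in electronic energy to 32.3 kcal/mol in free energy.

By itself the entropy term is -2.0 kcal/mol: on one molecule's way to the saddle point, translation and nearly all rotation stay as they were.

Over 313 counted reactions of the class: a median of -4.0 kcal/mol, -4.5 kcal/mol to -3.2 kcal/mol for four in five; here it lies inside that range.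

Taking 4.0 kcal/mol off the electronic barrier of each of these reactions gave the one in free energy to within 0.8 kcal/mol in at least four cases in five: the margin to keep.

Here: 32.6 kcal/mol with the median correction, 32.3 kcal/mol by the calculation: 0.3 kcal/mol apart, inside the margin.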